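`O=C[C:9]1=[C:2](c2ccccc2)[O:10][C:8](=[O:5])[C:3]1=[O:7]>>O=C[C:9]([C:2](c1ccccc1)=[O:10])=[C:3]=[O:7].[C-:8]#[O+:5]`

`c1ccc([C:2]2=[C:9](C3CCC3)[C:3](=[O:7])[C:8](=[O:5])[O:10]2)cc1>>[O+:5]#[C-:8].c1ccc([C:2](=[O:10])[C:9](C2CCC2)=[C:3]=[O:7])cc1`

The two reactions shown share their class: either one, taken from left to right as drawn, is a loss of carbon monoxide from a furan-2,3-dione to an alpha-oxoketene.

Same in both members: the left-hand side is one molecule, a five-membered ring carrying a phenyl group. Going round the ring: C2, C9, C3, C8, O10, then back to C2. The phenyl group is on C2, O7 is the ketone oxygen on C3, O5 the carbonyl oxygen on C8, and C9-C2 is the ring's carbon-carbon double bond. The right-hand side is two molecules in both members: carbon monoxide, made up of C8 and O5, and an open chain in which C2 carries the phenyl group and O10, C9 stands between C2 and C3, and C3 ends in O7.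

Bonds gone, the same in both members: O10-C8 and C8-C3 break, and the ring is gone with them. The right-hand side joins no pair of atoms that was unbonded on the left. What it has instead are changed bonds between atoms already joined: O10-C2 rises to a double bond, C3-C9 rises to a double bond, C8-O5 rises to a triple bond, and C9-C2 drops to a single bond.

The one changed group is the one on C9: a formyl group in the formyl member, a cyclobutyl group in the cyclobutyl member. On the left-hand side it sits on a ring atom whose own bonds change, with C3, which loses C8, right next door. On the right-hand side it is still on C9, now the ketene carbon bonded to C3 and to C2.

The four reaction energies are electronic energies, computed for the gas phase; one definition serves both members: right-hand side less left-hand side, taken between the separate, relaxed molecules of the two sides; a difference of 1.0 kcal/mol or less is too close to call; above that, the lower reaction energy is the more negative or less positive one; at neither level is a structure relaxed again: reactants and products stand as optimised at B3LYP-D3(BJ)/def2-SVP.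

At M06-2X/def2-TZVP the formyl member shows a reaction energy of 12.1 kcal/mol, the cyclobutyl member one of 16.0 kcal/mol, so that the formyl member lies 3.9 kcal/mol lower.

Taken at ωB97M-V/def2-TZVP, the reaction energy is 12.0 kcal/mol in the formyl member's case and 15.9 kcal/mol in the cyclobutyl member's; the two differ by 3.9 kcal/mol, with the formyl member the lower.

On paper, the cyclobutyl member's reaction forwards and the formyl member's backwards add up to an exchange, whose energy is the cyclobutyl member's reaction energy less the formyl member's.

The formyl member's reaction energy shifts by -0.1 kcal/mol between M06-2X/def2-TZVP and ωB97M-V/def2-TZVP; the cyclobutyl member's shifts by -0.1 kcal/mol: the difference stays at +3.9 kcal/mol, the same to the tenth.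

From 238 reactions of this class 345 pairs were formed and counted: this change of level shifts a reaction energy by 0.6 kcal/mol and the difference within a pair by 0.2 kcal/mol, median sizes; in eight pairs out of ten the difference changes by at most 0.7 kcal/mol; a lower member is named at M06-2X/def2-TZVP in 197 pairs; at ωB97M-V/def2-TZVP that member stays lower in 184, gives way in none, and the call is too close in 13; this pair is part of that count.

If a further pair from the class is to be judged, estimate the difference at ωB97M-V/def2-TZVP by the one at M06-2X/def2-TZVP; eight times out of ten the two lie within 0.7 kcal/mol; the lower member stays the lower in 184 of 197 pairs that can be ranked; the 0.2 kcal/mol of a difference compares with 0.6 kcal/mol for a reaction energy on its own: at least double; agreement between the two settings is counted; the accuracy of either level is a separate matter.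

The rule holds exactly here: the difference is the same to the tenth at both settings; and the formyl member keeps the lower reaction energy from M06-2X/def2-TZVP to ωB97M-V/def2-TZVP.

How often such an estimate holds was counted on some computed cases of the class; for further cases it may hold less often.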